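`C[Si](C)(C)[N:4]=[N+:8]=[N-:2].CO[C:7]#[CH:3]`

The ring to look at is the five-membered ring of the product, made of N4, N8, N2, C7 and C3, and it comes from this reaction: `C[Si](C)(C)[N:4]=[N+:8]=[N-:2].CO[C:7]#[CH:3]>>CO[c:7]1[n:2][n:8][n:4]([Si](C)(C)C)[cH:3]1`. As drawn, from left to right, this step is a 1,3-dipolar cycloaddition of an azide to an alkyne.

One partner, `C[Si](C)(C)[N:4]=[N+:8]=[N-:2]`, is trimethylsilyl azide, an unbranched chain of three nitrogens, N4, N8 and N2. N4 carries the trimethylsilyl group, and N2 is the bare end of the chain. As drawn, N8 has a formal positive charge and N2 a formal negative charge. The other partner, `[CH:3]#[C:7]OC`, is methoxyacetylene: C7 carries the methoxy group and C3 carries a hydrogen. The product, `COc1cn([Si](C)(C)C)nn1`, is a neutral triazole that holds every atom of both partners.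

Two bonds form. N4-C3 is the new bond from the silyl-bearing nitrogen to the hydrogen-bearing carbon. N2-C7 is the new bond from the bare end of the azide to the methoxy-bearing carbon. No atom leaves, and no bond breaks as drawn. N4-N8 and N8-N2, both drawn double in the azide, and C3-C7, drawn triple in the alkyne, all stand as ring bonds of the triazole. The formal charges on N8 and N2 are gone on the product side.

Everything here is at B3LYP-D3(BJ)/def2-SVP in the gas phase, the geometries and harmonic frequencies too; the class is one in which two molecules become one; a reaction energy here is the product side's energy less the reactant side's, taken between the separate, relaxed molecules of the two sides; free energies are for ideal gases at 298.15 K, each species at 1 atm. The electronic reaction energy of this step, -74.8 kcal/mol, becomes -56.7 kcal/mol in free energy: the correction amounts to +18.1 kcal/mol. By itself the entropy term is +14.8 kcal/mol: of two molecules' translation and rotation only one molecule's is left in the product; the rest of the correction, +3.3 kcal/mol, is zero-point energy and thermal enthalpy. Leaving the class aside and counting all 22,021 computed steps in which two molecules become one, none larger than 28 non-hydrogen atoms, the median correction is +18.1 kcal/mol, four in five from +16.1 kcal/mol to +19.7 kcal/mol; where no class is known, add 18.1 kcal/mol to the electronic reaction energy and keep a margin of 2.0 kcal/mol. The margin is too narrow for some kinds of joining, though, whose correction is only about 15 kcal/mol. In this class by itself 427 steps are counted: a median correction of +18.3 kcal/mol, with four in five from +16.9 kcal/mol to +19.8 kcal/mol; this step's own correction lies inside that range. With the class known, add 18.3 kcal/mol to a further step's electronic reaction energy to get the one in free energy, with a margin of 1.5 kcal/mol, as far as that range reaches from the median; the two margins come from how far the corrections scatter; the error of the level itself is in neither. For this step the coarser estimate, -56.7 kcal/mol, meets the computed value to the tenth. The class's rule, worked likewise: -74.8 kcal/mol plus 18.3 kcal/mol gives -56.5 kcal/mol, 0.2 kcal/mol from the computed -56.7 kcal/mol, inside the class's margin of 1.5 kcal/mol; on this step the rule by the count of molecules is the closer of the two.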